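The forecaster thought of a dipole with two reactive ends, one carbon and one nitrogen, as soon as it saw the structures. The step on the page is `C[C:5](C)=[N+:8]=[N-:4].COC[C:2]#[C:9]C>>COC[C:2]1=[C:9](C)[C:5](C)(C)[N:8]=[N:4]1`. The step drawn here, read from left to right, is a 1,3-dipolar cycloaddition of a diazo compound to an alkyne. Partner A is `C[C:5](C)=[N+:8]=[N-:4]`, which bears N4, C5 and N8, and partner B is `C[C:9]#[C:2]COC`, which bears C2 and C9. C5 bears two methyl groups, C2 bears the methoxymethyl arm and C9 bears a methyl group. Two bonds form, C5-C9 and N4-C2, and they close a ring of five atoms. C5-N8 drops to a single bond and C9-C2 drops to a double bond.

The forecaster reasoned that C5 would be the nucleophilic end of the dipole and N4 the electrophilic end. It thought the two methyl groups would make C5 more nucleophilic. It judged the alkyne unactivated, with only a mild inductive pull from the ether oxygen. The forecaster expected a barrier noticeably above that of a parent diazo compound with a bare alkyne. It pictured the carbon end leading the attack, so it expected C5-C9 to be the shorter of the two forming bonds at the transition state, while N4-C2 should lag at the greater length. It reasoned that the step should be strongly exothermic, and it expected both forming bonds to be still long at the transition state. The forecaster concluded that the transition state should be early.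

The computed path comes next. The path runs in one stage, and its saddle point has a single imaginary frequency of 410i cm-1. The optimised structure has C5-C9 at 2.31 Å at the transition state; the forecast of 2.25 Å for C5-C9 proved 0.06 Å too short, which counts as a hit. The other new contact stands at N4-C2 at 2.30 Å. The forecast of 2.45 Å for N4-C2 proved 0.15 Å too long, which counts as a hit. The finished ring has C5-C9 at 1.51 Å at the product end of the path and N4-C2 at 1.43 Å.

How much bonding exists at the saddle point? Charges are IAO charges and bond orders are Wiberg bond orders in the IAO basis, at B3LYP-D3(BJ)/def2-SVP. The bond order of C5-C9 at the transition state, 0.27, and that of N4-C2, 0.24, are about the same. The bonds already present in the partners carry a C5-N8 bond order of 1.28 at the transition state, a C9-C2 bond order of 2.50 and an N8-N4 bond order of 2.27. C5-C9 has made 28% of its change in bond order, and N4-C2 has made 22% of its change in bond order. The two forming bonds have made 25% of their change in bond order on average, and the calculation adds a synchronicity of 0.88 at the transition state. As to the place of the saddle point along the path, the blind forecast that the transition state would be early holds: the transition state is early.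

The charges on the atoms that meet across the new bonds can be read pair by pair. The path takes the carbon end of the dipole from a charge of -0.06 e on C5 at the reactant end of the path to a charge of 0.03 e on C5 at the transition state. For its nitrogen end the values are a charge of -0.18 e on N4 at the reactant end of the path and a charge of -0.12 e on N4 at the transition state. On the alkyne, the computed values are a charge of -0.05 e on C9 at the reactant end of the path and a charge of -0.09 e on C9 at the transition state. Its other carbon has a charge of -0.08 e on C2 at the reactant end of the path and a charge of -0.10 e on C2 at the transition state. Over each whole partner, partner A has given up 0.11 e of charge at the transition state, and partner B has taken up 0.11 e of charge at the transition state. The frontier orbitals of the separate molecules offer a second view of the pair. The gap from the HOMO of partner A to the LUMO of partner B at B3LYP-D3(BJ)/def2-SVP, 6.2 eV, is larger than the gap from the HOMO of partner B to the LUMO of partner A at B3LYP-D3(BJ)/def2-SVP, 5.9 eV.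

The energies remain. The level is M06-2X/def2-TZVP//B3LYP-D3(BJ)/def2-SVP in the gas phase, the energies are given in electronic energy and a barrier is counted from the separated molecules, unless something else is named. For the whole step the calculation arrives at a -54.7 kcal/mol reaction energy at M06-2X/def2-TZVP//B3LYP-D3(BJ)/def2-SVP in the gas phase, in electronic energy, between the separate, relaxed molecules of the two sides. The energy of the saddle point splits into the change of shape of each partner and the interaction between them. The 15.6 kcal/mol of electronic energy to distort partner A, the 10.7 kcal/mol of electronic energy to distort partner B and the electronic interaction energy of -15.7 kcal/mol between them add up to the barrier of 10.6 kcal/mol in electronic energy above the separated molecules at B3LYP-D3(BJ)/def2-SVP in the gas phase. Does a surrounding continuum move that figure? The barrier, counted from the separated molecules, rises by 1.1 kcal/mol on the way from the gas phase into the SMD (solvation model based on density) continuum model of acetonitrile, at B3LYP-D3(BJ)/def2-SVP, in electronic energy. The barrier, counted from the separated molecules, moves by 0.6 kcal/mol on the way from the gas phase into a conductor-like polarizable continuum model of toluene, at B3LYP-D3(BJ)/def2-SVP, in electronic energy: the two values count as about the same. Five combinations of functional and basis set then give the height of the barrier. With the saddle point and the minima on both sides kept as optimised at B3LYP-D3(BJ)/def2-SVP, the barrier in electronic energy above the separated molecules in the gas phase comes to 10.6 kcal/mol at B3LYP-D3(BJ)/def2-SVP, 9.2 kcal/mol at B3LYP-D3(BJ)/6-31G(d), 12.1 kcal/mol at M06-2X/6-31G(d), 11.8 kcal/mol at PBE0-D3(BJ)/def2-TZVP and 15.2 kcal/mol at M06-2X/def2-TZVP. The blind forecast of 19.0 kcal/mol for the barrier in electronic energy above the separated molecules at M06-2X/def2-TZVP//B3LYP-D3(BJ)/def2-SVP in the gas phase proved 3.8 kcal/mol too high.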